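Here is what the forecaster saw: `c12cc(O)c(cc2CC[N:9](C)CC21CCCC2)Cl.c1([CH2:2][Br:3])ccc(cc1)F>>C[N@@+:9]1([CH2:2]c2ccc(F)cc2)CCc2cc(Cl)c(O)cc2C2(CCCC2)C1.[Br-:3]`. The forecaster reasoned that the neutral ring nitrogen N9 would attack C2 from behind and expel bromide. It thought that making a cation and an anion from neutral molecules would be costly, with nothing around to ease the separating charge. The forecaster concluded that the transition state would sit late, with bromide well detached and the new bond fairly advanced.

What might offset that cost? The forecaster expected the benzylic position to help, because the ring would conjugate with C2 at the transition state. Bromide was thought to be a good leaving group. And what might count against the attack? In the forecaster's view N9 would be a hindered nucleophile, with its methyl group and a ring neighbour attached to the spiro carbon. That hindrance should raise the barrier and might stretch the forming bond slightly. The forecaster reasoned that joining two molecules into one should add a large free-energy penalty to the electronic barrier. For the geometry it expected C2-Br3 to stretch clearly, and it expected N9-C2 to be moderately longer than in the product.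

The drawn structures fix only this much: N9-C2 forms, C2-Br3 breaks, and N9 in the product carries four carbon neighbours and a positive charge. The change drawn is an SN2 attack on an alkyl halide by a tertiary amine.

How high, then, is the barrier? The source of both geometries and energies is a neural network potential named OrbMol v2. Gas-phase free energy (298 K and 1 atm, low modes treated after Grimme) is meant, counted from the isolated molecules, if nothing else is said. The computation finds a barrier of 36.0 kcal/mol. The blind forecast of 29.0 kcal/mol for the barrier lies 7.0 kcal/mol under the calculated value. One initial conformer stands behind the barrier.

Next comes the saddle point itself, and two measures need defining. GFN2-xTB supplied both the charges and the Wiberg bond orders. Has charge moved between the two reactants? The substrate has given up charge at the transition state, and the fluorobenzyl bromide has taken up charge at the transition state. How much of each changing bond is present in that picture? The calculation assigns a bond order of 0.35 for N9-C2 at the transition state and a bond order of 0.45 for C2-Br3.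

Bond orders leave the distances open, and the bond to bromine is the one to measure next. The optimised structures have C2-Br3 at 1.96 Å at the reactant end and C2-Br3 at 2.58 Å at the saddle point. The guess of 2.50 Å for C2-Br3 is 0.08 Å shorter than the calculated value.

One question remains: how close is N9 to C2 at the saddle, measured against the product? The computed geometries have N9-C2 measuring 1.53 Å in the path's last minimum and N9-C2 at 2.00 Å in the transition structure. The forecast of 2.08 Å for N9-C2 is 0.08 Å longer than the calculated value. The potential was built to copy ωB97M-V with def2-TZVPD.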